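Right, the structures. `O[CH:4]=[CH2:3].C[O:2][CH3:8]>>C[O:2][CH2:3][C@@H:4](O)[CH3:8]` is what I have to follow. In `[CH2:3]=[CH:4]O`, C4 carries a hydroxyl group and a hydrogen, and a double bond joins it to C3, a methylene end. In the ether `C[O:2][CH3:8]`, O2 carries two methyl groups, and C8 is the carbon of one of them. The other methyl group stays on O2 as drawn.

Now the right side. In `C[O:2][CH2:3][C@H:4]([CH3:8])O`, C8 is a methyl group on C4, and C4 still holds its hydroxyl group. C4 now has four different groups on it: hydrogen, hydroxyl, C8 and C3. O2 keeps its other methyl group and stands on C3.

I write down the bond changes. C8-O2 breaks. C8-C4 forms. O2-C3 forms. C4-C3 drops to a single bond. That makes two bonds formed and one broken. The methyl group C8 goes from oxygen to carbon, and O2 goes to the other carbon of the double bond. C8 to O2, O2 to C3, C3 to C4, C4 back to C8: I count a ring of four atoms at the transition state.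

I fix the terms before any number. Barriers are counted from the complex of the two partners; unless something else is named they are given in electronic energy, in the gas phase, at B3LYP-D3(BJ)/def2-SVP. The bond orders are of Wiberg's kind, in the IAO basis. I commit to following these bonds along the path. Along the path the bonds change in one stage.

I look at C8-O2, O2-C3 and C8-C4. 23% into the stretch of the path in which the bonds change, the electronic energy at B3LYP-D3(BJ)/def2-SVP in the gas phase stands at 79.0 kcal/mol above the complex of the two partners; C8-C4 is 2.58 Å long (bond order 0.09), O2-C3 is 1.90 Å long (0.22), C8-O2 is 1.78 Å long (0.79).

Where does the transition state lie? The transition state comes at 45% of the stretch of the path in which the bonds change. How high is that saddle point? The saddle point carries a 95.4 kcal/mol barrier in electronic energy above the complex of the two partners at B3LYP-D3(BJ)/def2-SVP in the gas phase. Beside it stands a 98.4 kcal/mol barrier in electronic energy above the complex of the two partners at ωB97M-V/def2-TZVP//B3LYP-D3(BJ)/def2-SVP in the gas phase. How much of the bond change is done at that point? The three forming and breaking bonds have made 50% of their change in bond order at the transition state, on average: by that measure (under 40% early, over 60% late) it is central; where it lies on the way, in per cent of the stretch, is another measure.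

I take C8-O2 once more, then O2-C3 and C8-C4. 95% into the stretch of the path in which the bonds change, the electronic energy at B3LYP-D3(BJ)/def2-SVP in the gas phase stands at 47.3 kcal/mol above the complex of the two partners; C8-C4 is 2.05 Å long (bond order 0.86), O2-C3 is 1.41 Å long (0.96), C8-O2 is 2.28 Å long (0.04). The point at 95% of that stretch is not the path's end: its energy stands 63.1 kcal/mol above the minimum at the product end of the path. The calculation gives a reaction energy of -15.8 kcal/mol in electronic energy between the minima at the two ends of the path at B3LYP-D3(BJ)/def2-SVP in the gas phase.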